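Which bonds between the named atoms are made and broken in the step `O=C1CCC[CH:10]=[C:9]1Cl.C[C:3](=[O:7])[O:4][OH:1]>>O=C1CCC[C@H:10]2[C@:9]1(Cl)[O:1]2.C[C:3]([OH:7])=[O:4]`, and what does each molecule bring to it?

As drawn, from left to right, this step is an epoxidation of an alkene by a peracid (the Prilezhaev reaction).

C10-O1 forms, C9-O1 forms and H1-O7 forms. O1-H1 breaks and O1-O4 breaks. Three further bonds change their drawn order: C10-C9 drops to a single bond, C3-O7 drops to a single bond, and O4-C3 rises to a double bond.

The alkene is a cyclic ketone. Its ring holds six carbon atoms: the carbonyl carbon, three methylene groups, and the two alkene carbons. C10-C9 is the one carbon-carbon double bond of this molecule, and it lies inside the ring. C9 stands next to the carbonyl carbon and bears a chlorine atom. C10 bears one hydrogen atom and is bonded to a methylene group. The alkene carbons therefore differ as drawn: C9 carries chlorine and the carbonyl carbon as its substituents, and C10 carries hydrogen and a methylene carbon.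

The peracid is a short open chain. C3 bears a methyl group, is double-bonded to O7 and single-bonded to O4. O4 is bonded to O1, and O1 bears H1. All five of these named atoms of the peracid take part in a bond change.

New in the ketone product is a three-membered ring of C10, C9 and O1, which shares C10 and C9 with the six-membered carbon ring. C9 now bears O1 beside its chlorine atom, and C10 bears O1 beside its hydrogen atom; the ketone carbonyl group stands as drawn in the alkene. The other product is a carboxylic acid, in which O4 is the carbonyl oxygen on C3 and O7 is the hydroxyl oxygen, bearing the former H1.

Both barriers count from the separated molecules, at B3LYP-D3(BJ)/def2-SVP, with geometries and harmonic frequencies of that level, as ideal gases at 298.15 K and 1 atm each; in this class two molecules meet at the saddle point.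

A Gibbs free energy of activation adds to the electronic barrier the changes in zero-point energy, thermal enthalpy and, times minus the temperature, entropy.

The barrier goes from 14.5 kcal/mol in electronic energy to 25.8 kcal/mol in free energy: by +11.3 kcal/mol.

The entropy term alone comes to +11.5 kcal/mol: at the saddle point two molecules move as one unit, and free motion has turned into vibration.

Over 177 counted reactions of the class: a median of +10.8 kcal/mol, +10.2 kcal/mol to +11.8 kcal/mol for four in five; here it lies inside that range.

What to try on a further reaction of the class: add 10.8 kcal/mol, allow a margin of 1.0 kcal/mol; at least four cases in five stayed inside that.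

Here: 14.5 kcal/mol plus 10.8 kcal/mol makes 25.3 kcal/mol, against 25.8 kcal/mol computed: 0.5 kcal/mol apart, inside the margin.

How often such an estimate holds was counted on some computed cases of the class; for further cases it may hold less often.

B3LYP-D3(BJ)/def2-SVP puts this step's electronic barrier too low. On the same geometries ωB97M-V/def2-TZVP gives this step an electronic barrier of 27.9 kcal/mol, though it may overshoot there.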